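`CC(=O)[N-:9]/[N+:1](C)=[N:4]/C.C=CC[CH:5]=[CH2:8]>>C=CC[C@@H:5]1[N:9](C(C)=O)[N:1](C)[N:4](C)[CH2:8]1`

`C/[N:4]=[N+:1](\C)[N-:9]C(=O)C(F)(F)F.C=CC[CH:5]=[CH2:8]>>C=CC[C@H:5]1[N:9](C(=O)C(F)(F)F)[N:1](C)[N:4](C)[CH2:8]1`

The two reactions drawn here belong to one class: read from left to right, each is a 1,3-dipolar cycloaddition of an azimine to an alkene.

Swap three hydrogens for three fluorines on one methyl group and the acetyl member becomes the trifluoroacetyl member: the first carries an acetyl group on N9, the second a trifluoroacetyl group on N9. The rest of the two starting azimines is the same. Each azimine is an open chain of three nitrogens. N4 stands at one end, carries a methyl group and is double-bonded to N1. N1 is the middle atom, with a methyl group of its own and the formal positive charge. N9 stands at the other end, with the formal negative charge and the acyl group.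

The partner in both members is one five-carbon diene, with two terminal double bonds separated by a single methylene carbon. One of those double bonds reacts, the one between C5 and C8: C8 is its methylene end, and C5 bears the allyl group.

In both members, two bonds form, N4-C8 and N9-C5. N4-N1 drops to a single bond, and C8-C5 drops to a single bond. The changed group sits directly on N9, an atom that gains a bond: its carbonyl carbon is attached to N9, and the methyl or trifluoromethyl carbon lies two bonds from N9.

Both products are saturated five-membered rings built from N9, N1, N4, C8 and C5, with methyl groups on N1 and N4, the acyl group on N9 and the allyl group on C5, its double bond untouched.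

The two barriers have the same kind of zero: the separated molecules; all barriers here are electronic energies in the gas phase; one set of geometries, from B3LYP-D3(BJ)/def2-SVP, serves both levels; which barrier is the lower is said only for gaps over 1.0 kcal/mol.

At B3LYP-D3(BJ)/def2-SVP one finds a barrier of 6.1 kcal/mol for the acetyl member and of 4.7 kcal/mol for the trifluoroacetyl member: the trifluoroacetyl member has the lower barrier, by 1.4 kcal/mol.

The barriers at B3LYP-D3(BJ)/def2-TZVP are 11.4 kcal/mol for the acetyl member and 10.8 kcal/mol for the trifluoroacetyl member; the gap, 0.6 kcal/mol, is too close to call.

The acetyl member's barrier moves by +5.3 kcal/mol from B3LYP-D3(BJ)/def2-SVP to B3LYP-D3(BJ)/def2-TZVP, the trifluoroacetyl member's by +6.1 kcal/mol; the gap between the two, counted as the trifluoroacetyl member's barrier less the acetyl member's, changes from -1.4 kcal/mol to -0.6 kcal/mol, by 0.8 kcal/mol.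

With 133 pairs of 124 reactions of this class counted, by size, the median move is 6.3 kcal/mol for a barrier and 0.8 kcal/mol for a gap, and eight gaps of ten move by 1.5 kcal/mol or less; where the gap is called at B3LYP-D3(BJ)/def2-SVP, in 78 pairs, the order holds at B3LYP-D3(BJ)/def2-TZVP in 55, turns in none and is too close to call in 23; the class's count takes in this pair too.

If a further pair of this class is in question, take the gap at B3LYP-D3(BJ)/def2-SVP as the estimate of the gap at B3LYP-D3(BJ)/def2-TZVP, usually to within 1.5 kcal/mol; a barrier by itself moves by 6.3 kcal/mol in the median, at least twice as far as a gap (0.8 kcal/mol); these numbers are on the change of level alone, not on how true either level is.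

This pair's gap moves by 0.8 kcal/mol, within the allowance of 1.5 kcal/mol; the trifluoroacetyl member has the lower barrier at B3LYP-D3(BJ)/def2-SVP; at B3LYP-D3(BJ)/def2-TZVP the two are too close to call.

How often such an estimate holds was counted on some computed cases of the class; for further cases it may hold less often.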